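Here is the step I am stuck on, `C[C:9]1(C)[CH2:2][C:8](=O)[N:1]1c1ccc(C#N)cc1>>C[C:9](C)=[CH2:2].N#Cc1ccc([N:1]=[C:8]=O)cc1`: which bonds change in it, and how far is its barrier corrected?

Let us go through it patiently, starting with the groups on the reacting atoms as drawn. C9 carries two methyl groups. C2 is a methylene carbon with two hydrogens. C8 carries a carbonyl oxygen. N1 carries a phenyl ring, and that ring has a cyano group para to the nitrogen. As drawn, from left to right, this step is a [2+2] cycloreversion of a beta-lactam to an alkene and an isocyanate.

The reactant holds a four-membered ring, made up of N1, C8, C2 and C9 in that order round the ring. N1 is bonded to C8 and to C9, and C2 is bonded to C8 and to C9. Two bonds of this ring break: C2-C8 and C9-N1. These two bonds are opposite edges of the ring and share no atom, and their breaking leaves two separate molecules. C2-C9 rises to a double bond, and this is the new bond of the alkene, where C9 now bears two methyl groups and a methylene end. N1-C8 rises to a double bond, and this is the new bond of the isocyanate, where C8 now stands between the nitrogen and the oxygen with a double bond to each.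

Harmonic frequencies, geometries and energies all come from B3LYP-D3(BJ)/def2-SVP, gas phase; both barriers are heights above the reactant at its lowest located minimum; throughout this class one molecule passes through the saddle point. The energy that vibrations keep at absolute zero, the zero-point energy, differs between starting point and saddle point: that difference is added to the electronic barrier. -3.3 kcal/mol: that is the correction of this step, whose barrier is 46.7 kcal/mol in electronic energy and 43.4 kcal/mol with zero-point energy. With 46 of the class's steps counted the median correction is -3.3 kcal/mol; four in five range from -3.5 kcal/mol to -2.5 kcal/mol; the step told here lies inside that range. Take 3.3 kcal/mol off a further step's electronic barrier to estimate its barrier with zero-point energy; of the class's counted steps at least four in five lay within the margin, 0.8 kcal/mol. Applied here the rule yields 43.4 kcal/mol, the calculation 43.4 kcal/mol; that leaves 0.0 kcal/mol, which is inside the margin.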